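I start with the drawn structures. The ketone `C=C[C:9]([CH:2]=[CH2:3])=[O:4]` has a carbonyl carbon, C9, that bears two vinyl groups. One of them, C2 and C3, takes part. The other vinyl group stays a substituent on C9. The partner is `C1C[CH:1]=[CH:7]1`, a four-membered ring whose double bond joins C1 and C7.

I commit to the bond changes. C3-C7 forms. O4-C1 forms. C2-C9 rises to a double bond. C3-C2 drops to a single bond, C9-O4 drops to a single bond, and C7-C1 drops to a single bond. The product is `C=CC1=CC[C@H]2CC[C@H]2O1`. The reacting atoms make a ring of six atoms at the exo saddle point.

What would one expect for the energies? The forecaster reasoned that the spectator vinyl group should not alter the climb much. It reasoned that the small-ring alkene would be a more willing partner than a plain alkene. With no catalyst and no polarizing substituent, a moderate climb was expected. For the reaction energy, the forecaster argued that two pi bonds are traded for two sigma bonds. It thought that lost enone conjugation and the fused small ring would take some of the release back, but it was mistaken about the ring, whose strain is already present in the starting alkene.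

Now I need a convention: the level is ωB97M-V/def2-TZVP//B3LYP-D3(BJ)/def2-SVP in the gas phase and the energies are given in electronic energy, unless something else is named; a barrier is counted from the separated molecules. The saddle point then stands at a 19.5 kcal/mol barrier in electronic energy above the separated molecules at ωB97M-V/def2-TZVP//B3LYP-D3(BJ)/def2-SVP in the gas phase. On the height of the climb, the blind forecast of 24.0 kcal/mol for the barrier in electronic energy above the separated molecules at ωB97M-V/def2-TZVP//B3LYP-D3(BJ)/def2-SVP in the gas phase came out 4.5 kcal/mol too high. Across the whole step I find a reaction energy in electronic energy between the separate, relaxed molecules of the two sides at ωB97M-V/def2-TZVP//B3LYP-D3(BJ)/def2-SVP in the gas phase that comes to -36.9 kcal/mol. The blind forecast of -25.0 kcal/mol for the reaction energy in electronic energy between the separate, relaxed molecules of the two sides at ωB97M-V/def2-TZVP//B3LYP-D3(BJ)/def2-SVP in the gas phase came out 11.9 kcal/mol too high.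

Next, the starting point of the count. The two partners form a complex, and from it the calculation has a 24.1 kcal/mol barrier in electronic energy above the complex of the two partners at ωB97M-V/def2-TZVP//B3LYP-D3(BJ)/def2-SVP in the gas phase. At the geometry's own level, counted from the complex of the two partners the barrier in electronic energy at B3LYP-D3(BJ)/def2-SVP in the gas phase is 6.0 kcal/mol higher than counted from the separated molecules. Keep basis-set superposition in mind: with a double-zeta basis, partners that sit close use each other's basis functions, so the complex and the saddle point both come out a few kcal/mol too low relative to the separated molecules.

Then the level. Keeping the structures of the saddle point and of the minima on both sides as B3LYP-D3(BJ)/def2-SVP gave them, the barrier in electronic energy above the separated molecules in the gas phase is 12.9 kcal/mol at B3LYP-D3(BJ)/def2-SVP, 19.6 kcal/mol at B3LYP/6-31G(d), 16.0 kcal/mol at B3LYP-D3(BJ)/def2-TZVP, 19.0 kcal/mol at M06-2X/def2-TZVP and 19.5 kcal/mol at ωB97M-V/def2-TZVP. Against the geometry's own level, in electronic energy in the gas phase, the change from B3LYP-D3(BJ)/def2-SVP to B3LYP-D3(BJ)/def2-TZVP//B3LYP-D3(BJ)/def2-SVP raises the barrier, counted from the separated molecules, by 3.2 kcal/mol. With the other functional, in electronic energy in the gas phase, the change from B3LYP-D3(BJ)/def2-SVP to M06-2X/def2-TZVP//B3LYP-D3(BJ)/def2-SVP raises the barrier, counted from the separated molecules, by 6.1 kcal/mol.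

The medium comes at the end. For the polar medium, going from the gas phase to the SMD (solvation model based on density) continuum model of acetonitrile at B3LYP-D3(BJ)/def2-SVP, in electronic energy, raises the barrier, counted from the separated molecules, by 1.3 kcal/mol. For the other medium, going from the gas phase to the SMD (solvation model based on density) continuum model of toluene at B3LYP-D3(BJ)/def2-SVP, in electronic energy, raises the barrier, counted from the separated molecules, by 1.3 kcal/mol.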